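The bonds to be made and broken stand in the reaction as drawn, `C/N=C(/C)N[C:1](O)=[O:4].[H][H]>>C/N=C(/C)N[CH:1](O)[OH:4]`: C1-Ha and O4-Hb form, and Hb-Ha breaks. A class means here the same pattern of bonds that form, break or change their order, between the same elements; its members are steps of two public data sets, computed anew.

What are the two molecules? One is `C/N=C(/C)N[C:1](=[O:4])O`, a carbamic acid. Its carbon C1 carries three atoms: O4 by a double bond, a hydroxyl oxygen by a single bond and a nitrogen by a single bond. That nitrogen bears one hydrogen and is joined to a carbon that carries a methyl group. This carbon stands in a double bond to a second nitrogen, which carries a methyl group of its own. The partner, `[H][H]`, is dihydrogen: the two atoms Ha and Hb, joined by one single bond.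

Where does each hydrogen go? Ha goes to C1 and Hb goes to O4, one to each end of the carbon-oxygen double bond, and C1-O4 drops to a single bond. The hydroxyl group on C1, the nitrogen on C1 and the carbon-nitrogen double bond stay as drawn.

What do the reacting atoms form on the way? At the saddle point C1, O4, Hb and Ha form a ring of four atoms.

What is new in the product, `C/N=C(/C)N[CH:1](O)[OH:4]`? C1 now bears Ha, and it has four single bonds: to Ha, to its nitrogen and to two hydroxyl oxygens. O4 now bears Hb.

Counted from the separated molecules: electronic energies, gas phase, geometries from B3LYP-D3(BJ)/def2-SVP throughout. This step's barrier is 75.0 kcal/mol at B3LYP/def2-SVP and 72.8 kcal/mol at B3LYP-D3(BJ)/def2-SVP: it moves by -2.2 kcal/mol. That move has a median of -2.2 kcal/mol in its class (44 steps computed alike) and runs from -2.7 kcal/mol to -1.7 kcal/mol in eight of ten: this step lies inside that span. The barrier at B3LYP/def2-SVP with the class's median added came within 0.5 kcal/mol of the barrier at B3LYP-D3(BJ)/def2-SVP in eight of ten or more of these steps: allow for as much on a next step of the class. For this step the sum is 72.8 kcal/mol and the barrier at B3LYP-D3(BJ)/def2-SVP 72.8 kcal/mol: 0.0 kcal/mol apart, within the allowance; without the median added the miss is 2.2 kcal/mol; this step is one of the 44 steps counted.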